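Both reactions start from the same dipole, `C=[NH+][CH2-]`, a chain of three atoms with a carbon at each end and a nitrogen in the middle. One alkene partner is `C=CCCC`, the other is `C=COC(=O)OC`. The step, drawn for the propyl member, is `[CH2:3]=[NH+:5][CH2-:7].CCC[CH:6]=[CH2:9]>>CCC[C@H:6]1[CH2:7][NH:5][CH2:3][CH2:9]1`. The alkene's methylene end, C9, joins C3 of the dipole, and C6 joins C7, so a ring of five atoms closes. The one change sits on C6: a propyl chain attached through carbon in one member, a methoxycarbonyloxy group attached through oxygen in the other. C6 is itself one of the reacting atoms, and the group stands directly on it.

What might such a change do? One would expect the propyl chain to leave the alkene close to the parent alkene. The forecaster reasoned that the oxygen on C6 would donate a lone pair into the double bond. It mistook the dipole, which is neutral overall and electron-rich, for a cation, and so argued that this donation should help the flow of electrons from the alkene's filled orbital into the empty orbital of the dipole. The forecaster concluded that the oxygen-bearing alkene would have the lower barrier by a noticeable margin.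

The setting, unless another is named: electronic energy, ωB97M-V/def2-TZVP//B3LYP-D3(BJ)/def2-SVP, the gas phase, with a barrier measured from the separated molecules. The blind forecast that the methoxycarbonyloxy member would have the lower barrier holds: the barrier in electronic energy above the separated molecules at ωB97M-V/def2-TZVP//B3LYP-D3(BJ)/def2-SVP in the gas phase for the methoxycarbonyloxy member, -0.1 kcal/mol, is lower than that for the propyl member, 1.2 kcal/mol. Turning to the size of the gap, the blind forecast of 4.0 kcal/mol for the gap by which the methoxycarbonyloxy member would lie below the other, both barriers taken in electronic energy above the separated molecules at ωB97M-V/def2-TZVP//B3LYP-D3(BJ)/def2-SVP in the gas phase, came out 2.7 kcal/mol too large.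

With the methoxycarbonyloxy group on C6, the barrier in electronic energy above the separated molecules at ωB97M-V/def2-TZVP//B3LYP-D3(BJ)/def2-SVP in the gas phase of the methoxycarbonyloxy member lies 1.3 kcal/mol below that of the propyl member.

What do the two transition states look like? Both are endo, and in both the reacting atoms form a ring of five. Bond orders are Wiberg bond orders in the IAO basis and charges are IAO charges, at B3LYP-D3(BJ)/def2-SVP. The bond that closes at the substituted carbon is C7-C6, and its partner at the methylene end is C3-C9. How do these two bonds stand relative to each other? C3-C9 and C7-C6 are about equally far along at the transition state of the propyl member, and C7-C6 and C3-C9 are about equally far along at the transition state of the methoxycarbonyloxy member. On the position along the path, the transition state is early in both members. The two members are about the same in the mean share of their change in bond order that the two forming bonds have made, the charge on C3, the charge on C7 and the synchronicity, all at the transition state.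

Which atoms then set the two members apart? The alkene carbons come next. At the atom that carries the group, the charge on C6 at the transition state of the methoxycarbonyloxy member, 0.01 e, is more positive than that at the transition state of the propyl member, -0.15 e. At the methylene end, the charge on C9 at the transition state of the propyl member, -0.32 e, is more positive than that at the transition state of the methoxycarbonyloxy member, -0.35 e.

Where does the step end? Each member ends in its saturated five-membered ring, and the reaction energy in electronic energy between the separate, relaxed molecules of the two sides at ωB97M-V/def2-TZVP//B3LYP-D3(BJ)/def2-SVP in the gas phase for the propyl member, -72.4 kcal/mol, is higher than that for the methoxycarbonyloxy member, -74.3 kcal/mol.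

One more view of the two barriers remains, taken at the method of the geometries: the barrier in electronic energy above the separated molecules at B3LYP-D3(BJ)/def2-SVP in the gas phase for the methoxycarbonyloxy member, -3.8 kcal/mol, is lower than that for the propyl member, -1.0 kcal/mol.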